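Which bonds have to be made and which broken in `C[C:1]#[N+:8][CH2-:4].C/[CH:6]=[CH:2]/[N+](=O)[O-]>>C[C:1]1=[N:8][CH2:4][C@@H:6](C)[C@@H:2]1[N+](=O)[O-]`?

C1-C2 and C4-C6 have to be made. The step drawn here, read from left to right, is a 1,3-dipolar cycloaddition of a nitrile ylide to an alkene. The left side holds two molecules. In the ylide, C1 carries a methyl group and a triple bond to N8, N8 bears a positive formal charge, and C4 is a methylene end with a negative formal charge. The alkene has its double bond between C2 and C6, with a nitro group on C2 and a methyl group on C6, the two groups drawn trans across that bond. The right side holds one molecule, built on a five-membered ring of four carbons and one nitrogen. The methylene end C4 bonds to C6, the carbon with the methyl group, and this new bond is C4-C6. C1, with its own methyl group, bonds to C2, the carbon with the nitro group, and this new bond is C1-C2. C2-C6 drops to a single bond. The triple bond of the ylide is a double bond in the ring. No pair of atoms bonded on the left is parted on the right. The formal charges on N8 and C4 are gone from the product, and the nitro group keeps its drawn charges. C2 and C6 are stereocentres in the product, each drawn with a defined configuration.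

Each reaction energy is the difference between the separate, relaxed molecules of the two sides: what the product side has, less what the reactant side has; geometries, harmonic frequencies and energies are all computed at B3LYP-D3(BJ)/def2-SVP in the gas phase; throughout this class two molecules become one; each species counts as an ideal gas at 1 atm, 298.15 K. The correction of this step is +19.7 kcal/mol: its reaction energy is -71.1 kcal/mol in electronic energy and -51.4 kcal/mol in free energy. Two molecules end as one, so free motion has turned into vibration: the entropy term alone comes to +15.2 kcal/mol; zero-point energy and thermal enthalpy make up the other +4.5 kcal/mol of the correction. Over all 22,021 computed steps in which two molecules become one, whatever their class, none larger than 28 non-hydrogen atoms, +18.1 kcal/mol is the median correction, and from +16.1 kcal/mol to +19.7 kcal/mol lie four in five; without a class to go by, the estimate is the electronic reaction energy plus 18.1 kcal/mol, give or take 2.0 kcal/mol. That margin comes from the classes counted, most of them cycloadditions, and does not hold for every class: many steps that join two molecules add only about 15 kcal/mol. In this one class 262 steps are counted: median correction +19.4 kcal/mol, four fifths of them between +18.3 kcal/mol and +20.3 kcal/mol; this step lies inside that range. The finer rule puts the reaction energy in free energy of a further step of the class at its electronic reaction energy plus 19.4 kcal/mol, margin 1.1 kcal/mol (how far that range reaches from its median); a margin here is on the correction alone, not on the reaction energy's own accuracy. For this step the count of molecules alone leads to -53.0 kcal/mol, the calculation to -51.4 kcal/mol: a gap of 1.6 kcal/mol, inside the count's margin of 2.0 kcal/mol. By the class's rule the estimate is -71.1 kcal/mol plus 19.4 kcal/mol, or -51.7 kcal/mol: a gap of 0.3 kcal/mol to the computed -51.4 kcal/mol, inside that rule's margin of 1.1 kcal/mol; the nearer estimate is the class's.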